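`C[C:4](=[O:5])[O:8][CH2:2][CH2:3]c1cccc(C#N)c1`

Which of the bonds H3-O5, H3-C3 and C2-O8 have to be made, and which broken, in `C[C:4](=[O:5])[O:8][CH2:2][CH2:3]c1cccc(C#N)c1>>C[C:4]([OH:5])=[O:8].N#Cc1cccc([CH:3]=[CH2:2])c1`?

The step drawn here, read from left to right, is an ester pyrolysis (syn elimination of an acid from a carboxylic or carbonic ester).

What is the starting molecule? The ester `C[C:4](=[O:5])[O:8][CH2:2][CH2:3]c1cccc(C#N)c1` is built on acetic acid. Its carbonyl carbon C4 bears a methyl group, the doubly bonded oxygen O5 and the singly bonded oxygen O8. O8 is joined to the methylene carbon C2, and C2 is joined to a second methylene carbon, C3. C3 bears a benzene ring and two hydrogens, one of which is H3. The benzene ring carries a cyano group in the meta position to this chain.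

Which atoms carry the changes? There are six: H3, C3, C2, O8, C4 and O5. The methyl group on C4, the benzene ring on C3 and the cyano group hold none of the changing bonds.

What happens to the bonds between these atoms? One bond forms, H3-O5. Two bonds break, H3-C3 and C2-O8. Three bonds change their order: C3-C2 rises to a double bond, O8-C4 rises to a double bond, and C4-O5 drops to a single bond. At the saddle point the reacting atoms form a ring of six atoms.

What is new at the end? One molecule has become two. Acetic acid, `C[C:4](=[O:8])[OH:5]`, has its hydroxyl group at O5 and its carbonyl oxygen at O8. The alkene `[CH2:2]=[CH:3]c1cccc(C#N)c1` has its new carbon-carbon double bond at C3-C2, with C3 bearing the benzene ring and one hydrogen.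

In this class one molecule passes through the saddle point; level, geometries and harmonic frequencies: B3LYP-D3(BJ)/def2-SVP, gas phase; both barriers count from the reactant at its lowest located minimum. Zero-point energy is what a molecule's vibrations keep at absolute zero; a barrier takes in its change from starting point to saddle point. 45.2 kcal/mol in electronic energy, 40.5 kcal/mol with zero-point energy: a correction of -4.7 kcal/mol. 208 reactions of the class are counted: their median correction is -4.7 kcal/mol, and four of five run from -5.1 kcal/mol to -4.2 kcal/mol. A margin of 0.5 kcal/mol around the electronic barrier less 4.7 kcal/mol took in at least four in five of these reactions: keep it for a further reaction. Here: 45.2 kcal/mol less 4.7 kcal/mol leaves 40.5 kcal/mol, against 40.5 kcal/mol computed: 0.0 kcal/mol apart, inside the margin.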